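The forecaster saw two drawn reactants, the drawn product and the list of bonds that change; it saw no energy, no length and no bond order from any calculation. The reactants are the imine `[NH:8]=[CH2:1]` and the urea-like chain compound `NN[NH:7][C:3](N)=O`, and the single product is `NN[NH:7][CH2:1][NH:8][C:3](N)=O`. Set side by side, the drawings show what has to change. In the reactant N7 is bonded to the carbonyl carbon C3. In the product the two imine atoms stand between them, C1 on N7 and N8 on C3. Thus C1-N7 forms, N8-C3 forms and N7-C3 breaks, while C1-N8 drops to a single bond. The four reacting atoms make up a ring of four atoms at the transition state.

The forecaster reasoned that a four-membered cyclic exchange of this kind has no favourable orbital match, so that the barrier should be high. It expected some relief from the lone pair on the imine nitrogen, which could attack the carbonyl carbon as a nucleophile. Against that, the forecaster judged the carbonyl carbon to be a poor electrophile, since both the remaining amino group and the leaving nitrogen would donate into the carbonyl group. It also expected the loss of the amide-type conjugation to add to the cost. The forecaster thought that the chain of nitrogens on the leaving nitrogen should make it a slightly better leaving group and a better nucleophile toward the imine carbon. Attraction between the two partners was expected to take a small amount off the barrier. For the geometry, the forecaster pictured the breaking bond as clearly stretched from its reactant length. It expected the bond from the leaving nitrogen to the imine carbon to be still long, because that nitrogen would swing across only once it had loosened from the carbonyl carbon. With one bond stretched and one new bond not near its final length, the forecaster judged that the transition state would be central.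

The energies are electronic energies at B3LYP-D3/TZVP in the gas phase, each side as the set optimised it, each molecule on its own: the energies and the saddle point come from the RGD1 data set, which assigned the saddle point to this reaction with a trained classifier and reports no path followed from it at a DFT level. Ours are the bond orders (Wiberg, IAO basis) and the IAO charges, at B3LYP-D3(BJ)/def2-SVP on the set's geometries.

The geometry of the four-atom ring comes first. The optimised saddle point has C1-N7 measuring 1.72 Å at the transition state. For this new bond, the forecast of 2.10 Å for C1-N7 was 0.38 Å too long. Next to it in the ring stands the breaking bond, with N7-C3 measuring 1.59 Å. The forecast of 1.85 Å for N7-C3 was 0.26 Å too long. The remaining new bond closes the ring on the carbonyl side: N7-C3 at the transition state, 1.59 Å, is shorter than N8-C3, 2.13 Å.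

The bond orders describe the same picture in another measure. On the bond to the imine carbon, C1-N7 has made 63% of its change in bond order at the transition state, and on the breaking bond, N7-C3 has made 33% of its change in bond order. For the bond to the carbonyl carbon, N8-C3 has made 26% of its change in bond order. The imine bond itself shows a C1-N8 bond order of 1.32. On average the three forming and breaking bonds stand at 40% of their change in bond order. As to where the saddle point stands between the two sides, the blind forecast that the transition state would be central holds: the saddle point is central.

The energies remain. The product side gives a reaction energy that comes to -26.5 kcal/mol. The way back has a reverse barrier of 61.1 kcal/mol above the product. In the forward direction the calculation finds a barrier above the separate reactants that comes to 34.6 kcal/mol. Against this number, the blind forecast of 45.0 kcal/mol for the barrier was 10.4 kcal/mol too high.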